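`C[C@H](c1ccccc1Cl)[CH:9]=[O+:4][BH3-:3]`

A: Start with the groups as drawn. B3 carries H3 and two further hydrogens, and it is bound to O4. O4 is double-bonded to C9, with the formal positive charge on oxygen and the negative one on boron. C9 holds one hydrogen and a carbon bearing a methyl group and an ortho-chlorophenyl ring.

B: Write it out.

A: As drawn: `C[C@H](c1ccccc1Cl)[CH:9]=[O+:4][BH3-:3]>>C[C@H](c1ccccc1Cl)[CH2:9][O:4][BH2:3]`. As drawn, from left to right, this step is a hydride shift from boron to carbon in the Lewis adduct of a borane and a carbonyl compound.

B: Which bonds change?

A: H3-C9 forms and B3-H3 breaks. C9-O4 drops to a single bond.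

B: What would one expect for the height from the structures alone?

A: The forecaster reasoned that a migrating hydrogen held in place should cross easily. It thought the bent path of that hydrogen would cost something. It also argued that the polarised carbonyl should keep that cost in check.

B: And for the energy of reaction?

A: The forecaster argued that a new carbon-hydrogen bond and a full boron-oxygen bond should outweigh the lost boron-hydrogen bond and the pi part of the carbonyl. It reasoned that the formal charge separation should vanish as well. One would expect a strongly downhill step slightly tempered by the branched centre.

B: Then to the calculation. What is the convention?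

A: Here, unless something else is named, an energy here is an electronic energy at ωB97M-V/def2-TZVP on geometries from B3LYP-D3(BJ)/def2-SVP in the gas phase and a barrier is counted from the reactant at its lowest located minimum. The calculation gives a 13.8 kcal/mol barrier at ωB97M-V/def2-TZVP//B3LYP-D3(BJ)/def2-SVP in the gas phase, in electronic energy, above the reactant at its lowest located minimum. On the height, the blind forecast of 7.0 kcal/mol for the barrier in electronic energy above the reactant at its lowest located minimum at ωB97M-V/def2-TZVP//B3LYP-D3(BJ)/def2-SVP in the gas phase lies 6.8 kcal/mol under the calculated value.

B: What happens with the zero-point term?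

A: That saddle point then stands at a 12.8 kcal/mol barrier at ωB97M-V/def2-TZVP//B3LYP-D3(BJ)/def2-SVP in the gas phase, in electronic energy with zero-point energy, above the reactant at its lowest located minimum. Enthalpy brings a 12.5 kcal/mol barrier at ωB97M-V/def2-TZVP//B3LYP-D3(BJ)/def2-SVP in the gas phase, in enthalpy, above the reactant at its lowest located minimum.

B: And free energy?

A: The harmonic treatment yields a 13.2 kcal/mol barrier at ωB97M-V/def2-TZVP//B3LYP-D3(BJ)/def2-SVP in the gas phase, in free energy (harmonic, 1 atm), above the reactant at its lowest located minimum. The treatment of the low modes after Grimme yields a 13.2 kcal/mol barrier at ωB97M-V/def2-TZVP//B3LYP-D3(BJ)/def2-SVP in the gas phase, in free energy (low modes after Grimme, 1 atm), above the reactant at its lowest located minimum.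

B: What does the standard state do?

A: A standard state names the reference concentration of a dissolved species, or the reference pressure of a gas, to which its free energy is referred. With the concentration as reference, the harmonic treatment has a 13.2 kcal/mol barrier at ωB97M-V/def2-TZVP//B3LYP-D3(BJ)/def2-SVP in the gas phase, in free energy (harmonic, 1 M), above the reactant at its lowest located minimum. The low-mode treatment has a 13.2 kcal/mol barrier at ωB97M-V/def2-TZVP//B3LYP-D3(BJ)/def2-SVP in the gas phase, in free energy (low modes after Grimme, 1 M), above the reactant at its lowest located minimum.

B: Now the same geometries at other levels.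

A: The barrier in electronic energy above the reactant at its lowest located minimum in the gas phase, always with the saddle point and the minima on both sides as optimised at B3LYP-D3(BJ)/def2-SVP, comes to 15.5 kcal/mol at B3LYP-D3(BJ)/def2-SVP, 14.9 kcal/mol at B3LYP-D3(BJ)/def2-TZVP, 14.6 kcal/mol at PBE0-D3(BJ)/def2-SVP, 13.6 kcal/mol at ωB97X-D/6-311+G(d,p) and 13.8 kcal/mol at ωB97M-V/def2-TZVP.

B: And each against the level of the geometry?

A: For the first comparison, going from B3LYP-D3(BJ)/def2-SVP to B3LYP-D3(BJ)/def2-TZVP//B3LYP-D3(BJ)/def2-SVP, in electronic energy in the gas phase, moves the barrier, counted from the reactant at its lowest located minimum, by 0.6 kcal/mol: the two values count as about the same. For the second, going from B3LYP-D3(BJ)/def2-SVP to PBE0-D3(BJ)/def2-SVP//B3LYP-D3(BJ)/def2-SVP, in electronic energy in the gas phase, moves the barrier, counted from the reactant at its lowest located minimum, by 0.9 kcal/mol: the two values count as about the same. For the third, going from B3LYP-D3(BJ)/def2-SVP to ωB97X-D/6-311+G(d,p)//B3LYP-D3(BJ)/def2-SVP, in electronic energy in the gas phase, lowers the barrier, counted from the reactant at its lowest located minimum, by 1.9 kcal/mol.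

B: Where does the step lead?

A: The path has a reaction energy of -38.5 kcal/mol at ωB97M-V/def2-TZVP//B3LYP-D3(BJ)/def2-SVP in the gas phase, in electronic energy, between the minima at the two ends of the path. It also has a reaction energy of -37.5 kcal/mol at B3LYP-D3(BJ)/def2-SVP in the gas phase, in electronic energy, between the minima at the two ends of the path. The two species show a reaction energy of -37.9 kcal/mol at ωB97M-V/def2-TZVP//B3LYP-D3(BJ)/def2-SVP in the gas phase, in electronic energy, between the reactant and the product, each at its lowest located minimum. The blind forecast of -31.0 kcal/mol for the reaction energy in electronic energy between the reactant and the product, each at its lowest located minimum at ωB97M-V/def2-TZVP//B3LYP-D3(BJ)/def2-SVP in the gas phase lies 6.9 kcal/mol over the calculated value.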